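`C[C:9](=O)[OH:3].C[C:4]#[N:2]`

Let us start at the board with the bonds. C9-N2 forms, O3-C4 forms, and C9-O3 breaks. We write the whole step as `C[C:9](=O)[OH:3].C[C:4]#[N:2]>>C/[C:4](=[N:2]/[C:9](C)=O)[OH:3]`. The acid `C[C:9](=O)[OH:3]` carries its hydroxyl oxygen O3 on the carbonyl carbon C9. The nitrile `C[C:4]#[N:2]` has its triple bond between C4 and N2. In the product `C/[C:4](=[N:2]/[C:9](C)=O)[OH:3]` the hydroxyl group sits on C4, the acetyl carbon C9 sits on N2, and the C4-N2 bond drops to a double bond.

So the hydroxyl group leaves one carbon and arrives at another, while the acetyl group is handed to nitrogen. At the saddle point the reacting atoms C9, O3, C4 and N2 form a ring of four atoms.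

What does it cost to reach this arrangement from the free acid and the free nitrile? And how does that number differ when we keep our structures and only change the level at which we evaluate them? Before any energy goes on the board we fix our convention: the level is B3LYP-D3(BJ)/def2-SVP in the gas phase and the energies are given in electronic energy, unless something else is named; a barrier is counted from the separated molecules.

We take the changes of level one by one. In the calculation, going from B3LYP-D3(BJ)/def2-SVP to M06-2X/def2-TZVP//B3LYP-D3(BJ)/def2-SVP, in electronic energy in the gas phase, raises the barrier, counted from the separated molecules, by 6.2 kcal/mol. For the other single point, going from B3LYP-D3(BJ)/def2-SVP to ωB97M-V/def2-TZVP//B3LYP-D3(BJ)/def2-SVP, in electronic energy in the gas phase, raises the barrier, counted from the separated molecules, by 3.6 kcal/mol.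

Now we write the barriers themselves underneath, in that order of levels. For this four-membered saddle point, keeping the structures of the saddle point and of the minima on both sides as B3LYP-D3(BJ)/def2-SVP gave them, the barrier in electronic energy above the separated molecules in the gas phase is 54.2 kcal/mol at B3LYP-D3(BJ)/def2-SVP, 60.4 kcal/mol at M06-2X/def2-TZVP and 57.8 kcal/mol at ωB97M-V/def2-TZVP.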